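The two partners are `CSC=C=O` and `C1=COCCC1`, and the labelled reaction is `CS[CH:1]=[C:7]=O.C1CO[CH:6]=[CH:9]C1>>CS[C@@H:1]1[C:7](=O)[C@H:9]2CCCO[C@@H:6]12`. In the first molecule C1 carries a hydrogen and a methylthio group and is doubly bonded to C7, which is in turn doubly bonded to oxygen. In the second molecule, a six-membered ring with one oxygen, C6 is attached directly to the ring oxygen and is doubly bonded to C9, whose other neighbour is a ring methylene group. The product `CS[C@@H:1]1[C:7](=O)[C@H:9]2CCCO[C@H:6]21` holds a four-membered ring made of C1, C7, C9 and C6, joined to the oxygen ring along the C9-C6 edge. Two new bonds are needed for it: C1-C6 forms and C7-C9 forms. As drawn, C1-C7 drops to a single bond, and C9-C6 drops to a single bond as well.

From these structures alone a forecaster tried to say how the step runs. The forecaster reasoned that the ring oxygen pushes electron density onto C9, and that C6 could carry positive charge next to that oxygen. The forecaster judged C7 to be the electrophilic carbon of the other partner. It therefore expected C9 to attack C7 first, and it expected C1 to close onto C6 only afterwards. The forecaster pictured a charge-separated arrangement after that first contact, with the negative charge expected on the carbonyl oxygen and helped by sulfur. A single saddle point was expected, with the path running through it in two stages. The forecaster thought that the barrier should be kept down by the stabilisation of both charges. The forecaster judged the transition state to be central, reasoning that one bond would be partly made there while the other would still be long.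

Two conventions are needed for following the path: what follows is electronic energy at B3LYP-D3(BJ)/def2-SVP in the gas phase wherever nothing else is named, with each barrier counted from the complex of the two partners, and charges are IAO charges and bond orders are Wiberg bond orders in the IAO basis.

At the reactant end of the path the thing to look at is the pair of carbon-carbon distances across which the ring must close. In the calculation, 2% into the stretch of the path in which the bonds change, the electronic energy at B3LYP-D3(BJ)/def2-SVP in the gas phase stands at 9.7 kcal/mol above the complex of the two partners; C1-C6 is 3.06 Å long (bond order 0.01), C7-C9 is 2.45 Å long (0.10).

Where along this stretch does the energy reach its top? For the location, the transition state lies at 26% of the stretch of the path in which the bonds change. The blind forecast that the transition state would be central does not hold: judged by how far the bond changes have come, the transition state is early. The climb itself comes out as a barrier in electronic energy above the complex of the two partners at B3LYP-D3(BJ)/def2-SVP in the gas phase that comes to 17.5 kcal/mol. On the same geometries, the second method yields a barrier in electronic energy above the complex of the two partners at ωB97M-V/def2-TZVP//B3LYP-D3(BJ)/def2-SVP in the gas phase that comes to 22.5 kcal/mol. As to the height, the blind forecast of 13.0 kcal/mol for the barrier in electronic energy above the complex of the two partners at B3LYP-D3(BJ)/def2-SVP in the gas phase was 4.5 kcal/mol too low.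

Do the two new bonds change together or one after the other? The computed bond orders show that C7-C9 reaches half of its change at 24% of the stretch of the path in which the bonds change, while C1-C6 reaches half of its change at 73% of that stretch. Now the sequence: the blind forecast that C7-C9 would change before C1-C6 along the path holds: along the path C1-C6 lags behind C7-C9. Concerning the shape of the path, the forecast that the path would run in two stages does not hold: along the path the bonds change in one stage.

What remains is the product end, where the same two distances and the energy relative to the starting complex are worth reading again. There, 99% into the stretch of the path in which the bonds change, the electronic energy at B3LYP-D3(BJ)/def2-SVP in the gas phase stands at 0.3 kcal/mol below the complex of the two partners; C1-C6 is 1.72 Å long (bond order 0.84), C7-C9 is 1.52 Å long (0.94).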